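Read from the structures, the reacting atoms of `C[N+:1]([C-:3](c1cccc(Cl)c1)[CH:4]=[CH2:8])=[CH2:6]>>C[N:1]1[C:3](c2cccc(Cl)c2)=[CH:4][CH2:8][CH2:6]1` carry a methyl group on N1, a meta-chlorophenyl group on C3, and only hydrogen beyond the chain on C4, C6 and C8. As drawn, from left to right, this step is a 1,5-electrocyclisation of a C-vinyl azomethine ylide. In the reactant `C[N+:1]([C-:3](c1cccc(Cl)c1)[CH:4]=[CH2:8])=[CH2:6]`, N1 bears the formal positive charge and C3 the formal negative charge, and these two atoms are joined by a single bond. N1 has three substituents: the methyl group, C3, and the methylene end C6, to which it is double-bonded. C3 holds the meta-chlorophenyl group and the vinyl group, whose inner carbon is C4 and whose methylene end is C8. The atoms C6, N1, C3, C4 and C8 form an open chain of five, with a methylene group at each end. C6 and C8 share no bond in the reactant. The chlorine atom sits on the aryl ring, two ring bonds from the carbon attached to C3. The bonds of the aryl ring and of the methyl group stay as drawn on both sides. In the step, C6-C8 forms and closes the chain into a ring. N1-C6 drops to a single bond, C4-C8 drops to a single bond, and C3-C4 rises to a double bond. The product `C[N:1]1[CH2:6][CH2:8][CH:4]=[C:3]1c1cccc(Cl)c1` holds a new five-membered ring containing nitrogen and carries no formal charge; N1 now has three single bonds, and C3 bears the aryl group and a double bond to C4. Counted from the reactant at its lowest located minimum: electronic energies, gas phase, geometries from B3LYP-D3(BJ)/def2-SVP throughout. This step's barrier reads 11.2 kcal/mol at M06-2X/def2-TZVP and 9.1 kcal/mol at ωB97M-V/def2-TZVP, a move by -2.1 kcal/mol. For that change the class's median is -1.6 kcal/mol over 93 steps computed alike; eight of ten lie between -2.4 kcal/mol and -1.4 kcal/mol; this step lies inside that span. The barrier at M06-2X/def2-TZVP with the class's median added came within 0.8 kcal/mol of the barrier at ωB97M-V/def2-TZVP in eight of ten or more of these steps: allow for as much on a next step of the class. For this step the sum is 9.6 kcal/mol and the barrier at ωB97M-V/def2-TZVP 9.1 kcal/mol: 0.5 kcal/mol apart, within the allowance; taken as it is, the barrier at M06-2X/def2-TZVP misses that at ωB97M-V/def2-TZVP by 2.1 kcal/mol; this step is itself among the 93 steps counted.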